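`[C@H]1(C)C[C@H]([C:2](C(O1)=O)=[CH2:4])c1c(OC)cccc1.C1CCCC[CH:8]1`

How far apart do C4 and C8 stand at the transition state of this step, and how high is the climb to reach it? Look at the reaction as drawn: `[C@H]1(C)C[C@H]([C:2](C(O1)=O)=[CH2:4])c1c(OC)cccc1.C1CCCC[CH:8]1>>C1CCC[CH:8]([CH2:4][C:2]2[C@@H](C[C@@H](OC2=O)C)c2c(cccc2)OC)C1`. What happens here is an addition of a carbon radical at the methylene end of an alkene that bears a carbonyl group.

What do you have to make? One new bond, C4-C8, forms between the methylene carbon of the substrate and the radical carbon of the cyclohexyl radical. Does anything break? No bond breaks as drawn. The C4-C2 double bond turns into a single bond, and in the product C2 carries the radical centre.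

Now look at what surrounds the reacting atoms. C4 bears two hydrogens. C2 is bonded to the carbonyl carbon and to the ring carbon that bears the methoxyphenyl group. C8 bears one hydrogen and two carbons of its own ring. The substrate's ring has six atoms, one of them an oxygen.

So what must you ask? How long is the forming bond at the saddle point? How much has the double bond stretched there? Take the double bond. Side by side, the three structures give a C4-C2 separation of 1.33 Å in the path's first minimum, a C4-C2 distance of 1.35 Å at the saddle and a C4-C2 distance of 1.49 Å at the path's end. And the forming bond? For that pair of atoms the calculation returns C4-C8 measuring 2.34 Å at the transition state and a C4-C8 distance of 1.55 Å at the path's end.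

Now for the energies. The origin of structures and energies is the neural network potential OrbMol v2. For all that comes next, numbers mean gas-phase electronic energy, measured from the complex of both partners. How high is the climb? The step faces a barrier of 2.9 kcal/mol. And where does the step finish? The product side comes with a -30.6 kcal/mol reaction energy, between the two end minima. The start is one located arrangement of the partners, in one conformer, which need not be the lowest. The potential approximates ωB97M-V in def2-TZVPD.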